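On seeing this step, the forecaster thought of what the five-membered ring must give up: `CCC(=O)c1ccc(-[n:6]2[n:7][n:2][c:9](C)[n:5]2)cc1>>CCC(=O)c1ccc([N-:6][N+:5]#[C:9]C)cc1.[N:7]#[N:2]`. The drawing settles some things at once. The ring holds four nitrogens and one carbon; N6 bears the aryl group, whose para position holds a propanoyl group, and C9 bears the methyl group. Two ring bonds break, C9-N2 and N6-N7. N7 and N2 leave as dinitrogen, and N6, N5 and C9 remain as a chain. The step drawn here, read from left to right, is a loss of dinitrogen from a 2,5-disubstituted tetrazole to a nitrile imine.

What does the drawing leave open? How high is the climb, how long are the two bonds at the transition state, and where on the path does that point stand? The forecaster reasoned that opening the ring would be costly. It argued that the ring's own stabilisation would be sacrificed and that two strong bonds would have to lengthen together. It expected the departing dinitrogen to repay that cost only in part. From this balance the forecaster inferred a figure for the barrier. For the lengths, the forecaster judged C9-N2 to be the weaker bond because C9 would be building its triple bond to N5. It expected N6-N7 to stretch less because conjugation with the aryl ring should stabilise N6. The forecaster reasoned that an endothermic step should push the transition state toward the product, yet it pictured that point as central.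

The height of the climb has to be settled now. What follows is free energy (harmonic, 1 M) at ωB97X-D/def2-SVP on geometries from B3LYP-D3(BJ)/def2-SVP in the gas phase wherever nothing else is named, with each barrier counted from the minimum at the reactant end of the path. The calculation gives a barrier in free energy (harmonic, 1 M) above the minimum at the reactant end of the path at ωB97X-D/def2-SVP//B3LYP-D3(BJ)/def2-SVP in the gas phase that comes to 44.3 kcal/mol. The blind forecast of 38.0 kcal/mol for the barrier in free energy (harmonic, 1 M) above the minimum at the reactant end of the path at ωB97X-D/def2-SVP//B3LYP-D3(BJ)/def2-SVP in the gas phase was 6.3 kcal/mol too low.

What does the whole step cost once the dinitrogen has gone? Between its two ends the path shows a reaction energy in free energy (harmonic, 1 M) between the minima at the two ends of the path at ωB97X-D/def2-SVP//B3LYP-D3(BJ)/def2-SVP in the gas phase that comes to 14.6 kcal/mol. The path runs in one stage.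

Now the geometry, one bond at a time. Where does each bond begin, and where does it stand at the top of the climb? The optimised structures have C9-N2 at 1.36 Å at the reactant end of the path and C9-N2 at 1.77 Å at the transition state. The forecast of 2.05 Å for C9-N2 was 0.28 Å too long. The second ring bond comes next, with N6-N7 at 1.33 Å at the reactant end of the path and N6-N7 at 2.19 Å at the transition state. The forecast of 1.85 Å for N6-N7 was 0.34 Å too short.

Lengths leave a question open: how much of each bond is still there, and what has happened to the atoms around it? The charges are IAO charges and the bond orders are of Wiberg's kind, in the IAO basis, at B3LYP-D3(BJ)/def2-SVP. N6, the atom bearing the aryl group, goes from a charge of 0.15 e on N6 at the reactant end of the path to a charge of -0.18 e on N6 at the transition state. The two ring bonds that break stand at a C9-N2 bond order of 0.54 and an N6-N7 bond order of 0.30. Two of the bonds that stay show a C9-N5 bond order of 1.91 and an N7-N2 bond order of 2.52.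

Where, then, does the transition state stand on the path? C9-N2 has made 59% of its change in bond order, and N6-N7 has made 76% of its change in bond order. Along the path C9-N2 lags behind N6-N7, with a synchronicity of 0.88 at the transition state. The two breaking bonds have made 68% of their change in bond order on average at the transition state. The blind forecast that the transition state would be central does not hold: this is a late transition state. For steps of this kind the more reliable ωB97M-V/def2-TZVP puts the barrier about 3 kcal/mol lower than ωB97X-D/def2-SVP does. For steps of this kind ωB97M-V/def2-TZVP puts the reaction energy about 6 kcal/mol lower than ωB97X-D/def2-SVP does, which would make it about +9 kcal/mol in free energy for this step.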